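`[N-:1]=[N+:7]=[O:5].CC(=O)OC[CH:8]=[C:6](C)C`

Two bonds have to be made in this step: O5-C8 forms and N1-C6 forms. No bond is cut outright. The reaction is `[N-:1]=[N+:7]=[O:5].CC(=O)OC[CH:8]=[C:6](C)C>>CC(=O)OC[C@@H:8]1[O:5][N:7]=[N:1][C:6]1(C)C`. One partner, `[N-:1]=[N+:7]=[O:5]`, is a chain of three atoms, with N1 at one end, O5 at the other and N7 between them; as drawn, N1 carries the negative formal charge and N7 the positive one. The other partner, `CC(=O)OC[CH:8]=[C:6](C)C`, is an alkene. Its carbon C8 bears one hydrogen and the methylene group that leads to the acetate ester, and its carbon C6 bears two methyl groups. The oxygen end of the chain goes to C8 and the nitrogen end goes to C6. The product `CC(=O)OC[C@@H:8]1[O:5][N:7]=[N:1][C:6]1(C)C` is therefore a ring of five members, in which O5, N7, N1, C6 and C8 are linked in turn. Inside that ring the old multiple bonds are redrawn. C8-C6 drops to a single bond, and O5-N7 drops to a single bond as well. At the transition state the reacting atoms form a ring of five atoms.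

The drawn structures leave several things open. How many stages does the path have? Where on it does the transition state lie? How long are the two new bonds at the points along the way, and how high does the energy stand there?

Two conventions come before any number. For the bonds, by bond order is meant the Wiberg bond order in the IAO basis. For the energies, unless something else is named, an energy here is an electronic energy at B3LYP-D3(BJ)/def2-SVP in the gas phase, and a barrier is counted from the complex of the two partners. On the number of stages, the path has a single stage.

The walk along the path starts at the reactant end of the stretch, and what there is to look at are the two gaps between the ends of the three-atom chain and the two alkene carbons. The calculation finds that at 3% of the stretch of the path in which the bonds change the electronic energy at B3LYP-D3(BJ)/def2-SVP in the gas phase is 18.8 kcal/mol above the complex of the two partners, with O5-C8 at 2.45 Å (bond order 0.05), N1-C6 at 2.44 Å (0.06).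

The next thing to look for is the top of the profile. On its place, the transition state comes at 45% of the stretch of the path in which the bonds change, and judged by how far the bond changes have come, the transition state is central. The computed height of the saddle point is a barrier of 31.4 kcal/mol in electronic energy above the complex of the two partners at B3LYP-D3(BJ)/def2-SVP in the gas phase. A single-point energy on the same geometry gives a barrier of 35.4 kcal/mol in electronic energy above the complex of the two partners at ωB97M-V/def2-TZVP//B3LYP-D3(BJ)/def2-SVP in the gas phase.

How do the two new bonds proceed through their change? For the bond to nitrogen, N1-C6 reaches half of its change at 49% of the stretch of the path in which the bonds change. For the bond to oxygen, O5-C8 reaches half of its change at 57% of that stretch.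

What remains is a look at the same two contacts on the product side of the saddle point, where at 49% of the stretch of the path in which the bonds change the electronic energy at B3LYP-D3(BJ)/def2-SVP in the gas phase is 31.3 kcal/mol above the complex of the two partners, with O5-C8 at 2.05 Å (bond order 0.38), N1-C6 at 1.98 Å (0.47).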